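Trust the drawing first, and nothing else yet. The reaction as drawn is `COC(=O)[N-:8][N+:2](C)=[CH2:3].C/[CH:1]=[CH:7]/C=O>>COC(=O)[N:8]1[N:2](C)[CH2:3][C@@H:7](C=O)[C@@H:1]1C`. On the left, N8 carries a formal negative charge and a methoxycarbonyl group. Its neighbour N2 carries a formal positive charge and a methyl group, and it is double-bonded to C3, a methylene end with two hydrogens on it. On the other partner, C1 bears a methyl group, C7 bears a formyl group, and a double bond joins C1 and C7. As drawn, from left to right, this step is a 1,3-dipolar cycloaddition of an azomethine imine to an alkene.

The product shows which bonds must change. Two bonds form, C3-C7 and N8-C1. C3-N2 drops to a single bond, and so does C7-C1. N8 and N2 stay bonded to each other, so the new bonds close a ring. The product as drawn holds a five-membered ring, with the formyl group and the methyl group on neighbouring ring carbons.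

What has the drawing left open? Where on the path does the transition state lie, how high is the barrier, is that transition state early or late, and where does the energy stand beyond it? Structures alone answer none of these, so each has to be put to the calculation.

The setting, unless another is named: electronic energy, B3LYP-D3(BJ)/def2-SVP, the gas phase, with a barrier measured from the complex of the two partners. By bond order is meant the Wiberg bond order in the IAO basis, by charge the IAO charge.

Begin with the transition state itself. Where does it lie? The transition state is reached at 43% of the stretch of the path in which the bonds change. The atoms to inspect there are C3 and C7, N8 and C1: at 43% of the stretch of the path in which the bonds change, the electronic energy at B3LYP-D3(BJ)/def2-SVP in the gas phase is 4.6 kcal/mol above the complex of the two partners, with C3-C7 at 2.41 Å (bond order 0.24), N8-C1 at 2.06 Å (0.39).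

How high is that barrier? The climb comes out as a 4.6 kcal/mol barrier above the complex of the two partners, in electronic energy at B3LYP-D3(BJ)/def2-SVP in the gas phase, set beside a 6.7 kcal/mol barrier above the complex of the two partners, in electronic energy at ωB97M-V/def2-TZVP//B3LYP-D3(BJ)/def2-SVP in the gas phase.

Is that transition state early or late, judged by its bonds? At the transition state the two forming bonds stand, on average, at 31% of their change in bond order; under 40% counts as early and over 60% as late, so it is early; the per cent of the stretch measures something else, the place on the way. Its shape in the calculation is endo and s-cis, with formyl as the reference group. The path has a single stage.

Then what of C3-C7 and N8-C1 beyond that point, and does the energy still stand above the complex of the two partners? At 76% of the stretch of the path in which the bonds change, the electronic energy at B3LYP-D3(BJ)/def2-SVP in the gas phase is 8.3 kcal/mol below the complex of the two partners, with C3-C7 at 2.00 Å (bond order 0.63), N8-C1 at 1.68 Å (0.79). The path goes on beyond the point at 76% of that stretch: the energy there is still 24.6 kcal/mol above the minimum at the product end of the path. The step carries a reaction energy of -32.9 kcal/mol between the minima at the two ends of the path, in electronic energy at B3LYP-D3(BJ)/def2-SVP in the gas phase.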